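Start at the reactant end of the path, with the two partners as they are drawn: `C[O:2][C:6]Cl.C1CC1[SiH3:8]>>C[O:2][C@@H:6](Cl)[SiH2:8]C1CC1`. Take the left-hand partner, `C[O:2][C:6]Cl`. Its carbon C6 carries just two groups: the oxygen O2, which bears a methyl group, and a chlorine atom. You will find no hydrogen on C6. Now take the right-hand partner, `[SiH3:8]C1CC1`. Its silicon Si8 carries a cyclopropyl ring, a ring of three carbon atoms, and three hydrogens, and one of those hydrogens is named H8.

The step drawn here, read from left to right, is an insertion of a singlet carbene into the Si-H bond of a hydrosilane.

Now read the drawing on the right of the arrow and count what has moved. The former H8 stands on C6, and Si8 stands on C6 as well, so C6 carries four groups: O2, the chlorine, Si8 and the former H8. Si8 keeps the cyclopropyl ring and its two remaining hydrogens. The ring is drawn intact on both sides of the arrow, and the methyl group stays on O2. That gives you the list of changes as drawn: C6-Si8 forms, C6-H8 forms, and Si8-H8 breaks. So two bonds form and one breaks. Notice that H8 belongs to two of these bonds, and so do C6 and Si8. Keep your eye on these three atoms from here on.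

Two conventions come in at this point. The setting, unless another is named: electronic energy, B3LYP-D3(BJ)/def2-SVP, the gas phase, with a barrier measured from the complex of the two partners. By bond order is meant the Wiberg bond order in the IAO basis, by charge the IAO charge.

Put your eye on C6, Si8 and H8: 6% of the way along the stretch of the path in which the bonds change, the electronic energy at B3LYP-D3(BJ)/def2-SVP in the gas phase lies 5.2 kcal/mol above the complex of the two partners; C6-Si8 measures 3.17 Å (bond order 0.05), C6-H8 measures 2.04 Å (0.06), Si8-H8 measures 1.49 Å (0.88).

Where does the transition state lie? The transition state comes at 68% of the stretch of the path in which the bonds change. How high does it stand? The calculation gives a 17.0 kcal/mol barrier at B3LYP-D3(BJ)/def2-SVP in the gas phase, in electronic energy, above the complex of the two partners. Right beside that figure stands a 25.1 kcal/mol barrier at ωB97M-V/def2-TZVP//B3LYP-D3(BJ)/def2-SVP in the gas phase, in electronic energy, above the complex of the two partners.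

How far have the three bonds changed at that point? At the transition state the three forming and breaking bonds stand, on average, at 70% of their change in bond order; under 40% counts as early and over 60% as late, so it is late; the per cent of the stretch measures something else, the place on the way.

Look again at C6, Si8 and H8 there: 68% of the way along the stretch of the path in which the bonds change, the electronic energy at B3LYP-D3(BJ)/def2-SVP in the gas phase lies 17.0 kcal/mol above the complex of the two partners; C6-Si8 measures 2.79 Å (bond order 0.53), C6-H8 measures 1.19 Å (0.69), Si8-H8 measures 1.92 Å (0.24). At 68% of that stretch the path is not yet at its end: the energy there lies 73.4 kcal/mol above the minimum at the product end of the path. In the calculation, the whole step carries a reaction energy of -56.4 kcal/mol at B3LYP-D3(BJ)/def2-SVP in the gas phase, in electronic energy, between the minima at the two ends of the path.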